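Isopropoxy member: `C[c:5]1[n:10][n:3][cH:11][n:9][n:8]1.CC(C)O[CH:6]=[CH2:1]>>CC(C)O[C@H:6]1[C@@:5]2(C)[N:10]=[N:3][C@H:11]([N:9]=[N:8]2)[CH2:1]1`

Hydrogen member: `C[c:5]1[n:10][n:3][cH:11][n:9][n:8]1.[CH2:6]=[CH2:1]>>C[C@@:5]12[N:10]=[N:3][C@@H:11]([N:9]=[N:8]1)[CH2:1][CH2:6]2`

Taken from left to right as drawn, each of the two reactions is a Diels-Alder reaction of an azine with an alkene or allene.

Same azine on the left of both: a six-membered ring running C5, N10, N3, C11, N9, N8, with a methyl group on C5 and a hydrogen on C11. Beside it stands an alkene with its double bond between C6 and C1. On the right of each reaction there is one bicyclic molecule, with C5 and C11 as bridgeheads and three two-atom bridges between them: N10-N3, N8-N9 and C6-C1.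

New on the right: C5-C6 forms and C11-C1 forms. No connection between atoms is gone. C6-C1 drops to a single bond, and so do the ring bonds C5-N8, C5-N10, N9-C11 and N3-C11. N8-N9 and N10-N3 each rise to a double bond.

Changed group, note for later: the substituent on C6. The isopropoxy member has an isopropoxy group there, bonded through its oxygen; the hydrogen member has a hydrogen. Either way it sits directly on an atom whose bonds change. On the left, C6 is its alkene carbon, and on the right, C6 is the bridge carbon bonded to C5.

A difference of 1.0 kcal/mol or less is too close to call; above that, the lower reaction energy is the more negative or less positive one; either member's reaction energy is a difference between the separate, relaxed molecules of the two sides: right-hand side less left-hand side; gas phase and electronic energy are common to the four reaction energies; at neither level is a structure relaxed again: reactants and products stand as optimised at B3LYP-D3(BJ)/def2-SVP.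

At B3LYP/def2-SVP the isopropoxy member shows a reaction energy of -9.3 kcal/mol, the hydrogen member one of -18.1 kcal/mol, so that the hydrogen member lies 8.8 kcal/mol lower.

At B3LYP-D3(BJ)/def2-SVP the reaction energy of the isopropoxy member is -18.0 kcal/mol and that of the hydrogen member -24.9 kcal/mol; the two differ by 6.9 kcal/mol, with the hydrogen member the lower.

The difference, the hydrogen member's reaction energy less the isopropoxy member's, is what a formal exchange would cost or give: the hydrogen member's reaction forwards together with the isopropoxy member's backwards.

On going from B3LYP/def2-SVP to B3LYP-D3(BJ)/def2-SVP the reaction energy of the isopropoxy member shifts by -8.7 kcal/mol, the one of the hydrogen member by -6.8 kcal/mol; that takes the difference from -8.8 kcal/mol to -6.9 kcal/mol: a change of 1.9 kcal/mol.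

For 319 counted pairs from 277 reactions of the class, by size, reaction energies shift by 10.3 kcal/mol in the median and differences change by 1.0 kcal/mol; eight in ten differences change by no more than 2.0 kcal/mol; ranking is possible at B3LYP/def2-SVP for 261 pairs: at B3LYP-D3(BJ)/def2-SVP the ranking comes out the same in 209, opposite in 1, too close to call in 51; the pairs counted for the class include this pair.

On a further pair from this class, take the difference at B3LYP-D3(BJ)/def2-SVP to be its value at B3LYP/def2-SVP: within 2.0 kcal/mol of that value eight times out of ten; of the 261 ranked pairs the ranking survives in 209; for a single reaction energy the median shift is 10.3 kcal/mol: at least twice a difference's 1.0 kcal/mol; the accuracy of either level is not what these counts test.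

For this pair the rule is off by 1.9 kcal/mol, a miss within the 2.0 kcal/mol that covers eight pairs in ten; and the hydrogen member keeps the lower reaction energy from B3LYP/def2-SVP to B3LYP-D3(BJ)/def2-SVP.

How often such an estimate holds was counted on some computed cases of the class; for further cases it may hold less often.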